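I start with the drawing: `CC(C)(C)[C:2](=[O:7])/[CH:8]=[CH:6]\[O:5][SiH3:9]>>CC(C)(C)/[C:2]([O:7][SiH3:9])=[CH:8]/[CH:6]=[O:5]`. Reading from left to right, the tert-butyl group sits on C2. C2 also carries the carbonyl oxygen O7. C2 is joined to C8, and C8 is double-bonded to C6. C6 carries O5, and the silyl group sits on O5. So both oxygens hang on one chain of three carbons: C2, C8 and C6. That much is plain.

Now the bonds. O7-Si9 forms. O5-Si9 breaks. In the drawing, C2-C8 rises to a double bond and C6-O5 rises to a double bond. O7-C2 drops to a single bond, and C8-C6 drops to a single bond. So the silyl group moves from one oxygen to the other, and the double bonds shift along the chain.

As drawn, from left to right, this step is a 1,5-shift of a silyl group between the two oxygens of a silyl enol ether of a 1,3-dicarbonyl compound.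

Next I ask what one would expect from these structures alone. The forecaster pictured a silicon bridging both oxygens at the saddle point. It reasoned that the old and new silicon-oxygen bonds should both be partly present there. The forecaster expected neither bond to lead. The breaking and the forming should run in concert. The transition state should sit near the middle of the path. The forecaster assumed a single migration through one cyclic saddle with no intermediate. The path should then run in one stage. The forecaster thought that such a migration should be facile.

I have those expectations in mind. Now I walk the path. Energies are given in electronic energy at B3LYP-D3(BJ)/def2-SVP in the gas phase and a barrier is counted from the minimum at the reactant end of the path, unless something else is named. The bond orders are of Wiberg's kind, in the IAO basis.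

I begin with Si9 and its two oxygens, O7 and O5. At 2% of the stretch of the path in which the bonds change, the electronic energy at B3LYP-D3(BJ)/def2-SVP in the gas phase is 0.2 kcal/mol above the minimum at the reactant end of the path, with O7-Si9 at 2.31 Å (bond order 0.18), O5-Si9 at 1.74 Å (0.67).

Where does the transition state lie? The transition state is reached at 54% of the stretch of the path in which the bonds change. I stay with O7-Si9 and O5-Si9 here. At 54% of the stretch of the path in which the bonds change, the electronic energy at B3LYP-D3(BJ)/def2-SVP in the gas phase is 4.8 kcal/mol above the minimum at the reactant end of the path, with O7-Si9 at 1.90 Å (bond order 0.47), O5-Si9 at 1.90 Å (0.47). As for its place on the path, the blind forecast that the transition state would be central holds: judged by how far the bond changes have come at the transition state, 49% on average (under 40% early, over 60% late), the transition state is central; the per cent of the stretch says where it lies on the way, which is another measure.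

How do the two silicon-oxygen bonds run against each other? The blind forecast that the two bonds would change together along the path is left without a verdict here.

And the form of the path? The forecast that the path would run in one stage holds: along the path the bonds change in one stage.

How high is the climb? It comes out as a 4.8 kcal/mol barrier in electronic energy above the minimum at the reactant end of the path at ωB97M-V/def2-TZVP//B3LYP-D3(BJ)/def2-SVP in the gas phase. Beside it stands a 4.8 kcal/mol barrier in electronic energy above the minimum at the reactant end of the path at B3LYP-D3(BJ)/def2-SVP in the gas phase. The blind forecast of 17.0 kcal/mol for the barrier in electronic energy above the minimum at the reactant end of the path at B3LYP-D3(BJ)/def2-SVP in the gas phase proved 12.2 kcal/mol too high.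

From the point at 54% of the stretch of the path in which the bonds change, the energy has 4.9 kcal/mol yet to fall to the minimum at the product end of the path. For the whole step the calculation gives a reaction energy of -0.1 kcal/mol in electronic energy between the minima at the two ends of the path at B3LYP-D3(BJ)/def2-SVP in the gas phase.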